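`C[C:4](=O)[C@:3]1(C)[CH:5]=[CH:9][C:8](c2ccccn2)=[CH:1]1`

C4-C5 has to form and C4-C3 has to break in this reaction: `C[C:4](=O)[C@:3]1(C)[CH:5]=[CH:9][C:8](c2ccccn2)=[CH:1]1>>C[C:4](=O)[C@H:5]1[C:3](C)=[CH:1][C:8](c2ccccn2)=[CH:9]1`. As drawn, from left to right, this step is a [1,5]-sigmatropic shift of an acyl group around a cyclopentadiene ring. The reactant carries a five-membered carbon ring. Going round it, the atoms are C3, C5, C9, C8 and C1. C3 is the one saturated atom of the ring, and it bears a methyl group and an acetyl group, whose carbonyl carbon is C4. C5-C9 and C8-C1 are drawn double. C5, C9 and C1 each carry a hydrogen, and C8 bears a pyridyl group, joined through the carbon next to the pyridine nitrogen.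

In the product the acetyl group stands on C5, which keeps its hydrogen and is now the saturated atom of the ring, and the methyl group stays on C3. C4 keeps its oxygen and its own methyl group in both structures. C3 and C5 are ring neighbours, so the acetyl group travels by one ring position. The drawn double bonds change places as well: C5-C9 drops to a single bond, as does C8-C1, and C3-C1 and C9-C8 each rise to a double bond. C1, C8 and C9 stay as they were in their substituents, with a hydrogen on C1 and on C9 and the pyridyl group on C8. The stereocentre of the reactant is C3, and that of the product is C5.

The drawing leaves two things open: where the transition state lies and how high it stands. Energies and bond orders now enter. The level is B3LYP-D3(BJ)/def2-SVP in the gas phase and the energies are given in electronic energy, unless something else is named; a barrier is counted from the minimum at the reactant end of the path. The charges are IAO charges and the bond orders are of Wiberg's kind, in the IAO basis. Along the path the bonds change in one stage.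

The bonds to watch on the way are C4-C5 and C4-C3: 24% into the stretch of the path in which the bonds change, the electronic energy at B3LYP-D3(BJ)/def2-SVP in the gas phase stands at 11.9 kcal/mol above the minimum at the reactant end of the path; C4-C5 is 2.19 Å long (bond order 0.10), C4-C3 is 1.71 Å long (0.75).

Where does the transition state lie? The transition state comes at 47% of the stretch of the path in which the bonds change. How far have the bond changes come at that saddle point? Judged by how far the bond changes have come, the transition state is central. How high does it stand? The calculation gives a 22.2 kcal/mol barrier in electronic energy above the minimum at the reactant end of the path at B3LYP-D3(BJ)/def2-SVP in the gas phase. Beside it stands a 25.8 kcal/mol barrier in electronic energy above the minimum at the reactant end of the path at ωB97M-V/def2-TZVP//B3LYP-D3(BJ)/def2-SVP in the gas phase.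

The next atoms to look at are C5 and C3: 76% into the stretch of the path in which the bonds change, the electronic energy at B3LYP-D3(BJ)/def2-SVP in the gas phase stands at 7.6 kcal/mol above the minimum at the reactant end of the path; C4-C5 is 1.62 Å long (bond order 0.83), C4-C3 is 2.25 Å long (0.07). The point at 76% of that stretch is not the path's end: its energy stands 11.6 kcal/mol above the minimum at the product end of the path. The step has a reaction energy in electronic energy between the minima at the two ends of the path at B3LYP-D3(BJ)/def2-SVP in the gas phase that comes to -4.0 kcal/mol.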